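Look at the reactant, `C[C:1](=[O:4])[N-:6][N+:7]#[C:9]c1cc(F)cc(F)c1`. C1 carries a methyl group and the carbonyl oxygen O4, and it is bonded to N6, which bears the formal negative charge. N7, bonded to N6, has the formal positive charge and a triple bond to C9, and C9 carries a phenyl ring with two fluorine atoms. Now look at the product, `C[c:1]1[o:4][c:9](-c2cc(F)cc(F)c2)[n:7][n:6]1`. It holds a five-membered ring.

The step drawn here, read from left to right, is a ring closure of an N-acyl nitrile imine to a 1,3,4-oxadiazole.

What has to change? You draw one new bond, C9-O4, and no bond breaks. C1-O4 drops to a single bond and N6-C1 rises to a double bond. C9-N7 is triple on the left and double in the ring. So what do you ask? How long is the new bond at the saddle point, how far has each bond moved, and what do the two atoms of the new bond carry?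

The optimised saddle point has a single imaginary frequency of 197i cm-1 and C9-O4 at 2.33 Å at the transition state. Set beside that C9-O4 at 1.36 Å at the product end of the path. Now for the bond orders and charges: the charges are IAO charges and the bond orders are of Wiberg's kind, in the IAO basis, at B3LYP-D3(BJ)/def2-SVP. The new bond shows a C9-O4 bond order of 0.21 at the transition state, and C9-O4 stands at 16% of its change in bond order. For the other three bonds you find a C1-O4 bond order of 1.64, an N6-C1 bond order of 1.20 and a C9-N7 bond order of 2.21. So where on the path are you? The transition state is early, and along the path the bonds change in one stage.

And the two atoms that meet? C9 has 0.09 e on C9 at the reactant end of the path and 0.18 e on C9 at the transition state. O4 has -0.47 e on O4 at the reactant end of the path and -0.46 e on O4 at the transition state.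

How high is the climb? For the energies, the level is ωB97M-V/def2-TZVP//B3LYP-D3(BJ)/def2-SVP in the gas phase and the energies are given in enthalpy, unless something else is named; a barrier is counted from the reactant at its lowest located minimum. The calculation gives a 3.4 kcal/mol barrier in enthalpy above the reactant at its lowest located minimum at ωB97M-V/def2-TZVP//B3LYP-D3(BJ)/def2-SVP in the gas phase. And where does the step end? It ends with a -42.5 kcal/mol reaction energy in enthalpy between the separate, relaxed molecules of the two sides at ωB97M-V/def2-TZVP//B3LYP-D3(BJ)/def2-SVP in the gas phase.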